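One ring position varies in this series, and ten groups are tried on it: propanoyl, methoxymethyl, acetoxy, fluoro, methoxycarbonyl, trifluoroacetyl, 3-furyl, cyclopropyl, methoxycarbonyloxy and oxazol-2-yl. Before anything can be said about these groups, the reaction itself has to be on the table, and the propanoyl member will serve: `CCC(=O)c1ccc[c:9]([O:6]/[C:8](C(F)(F)F)=[N:5]/C)c1>>CCC(=O)c1ccc[c:9]([N:5](C)[C:8](C(F)(F)F)=[O:6])c1`. The oxazol-2-yl member, `C/N=C(/Oc1cccc(-c2ncco2)c1)C(F)(F)F`, differs from it in that one group alone.

What do all ten share? A benzene ring is tied through C9 to O6, and O6 is joined to C8. C8 carries a trifluoromethyl group and a double bond to N5, and N5 carries a methyl group. In every member C9-N5 forms and C9-O6 breaks, and the ring passes from oxygen to nitrogen. C8-N5 drops to a single bond, and O6-C8 rises to a double bond.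

Where does the varied group stand? On the ring carbon with one ring carbon between it and C9, in all ten members. It is bonded to none of the reacting atoms. As drawn, the groups can be sorted by what ties them to the ring. Propanoyl, methoxycarbonyl and trifluoroacetyl attach through a carbonyl carbon, methoxymethyl through a methylene carbon, acetoxy and methoxycarbonyloxy through an oxygen. Fluoro is one fluorine atom on the ring, and 3-furyl, cyclopropyl and oxazol-2-yl attach through a carbon of a ring of their own.

Does that sorting carry through to the barriers? Nobody can say before seeing every barrier, and any height needs a convention: unless the sentence names something else, read every energy as electronic energy at ωB97M-V/def2-TZVP on geometries from B3LYP-D3(BJ)/def2-SVP in the gas phase and every barrier as measured from the minimum at the reactant end of the path. Begin with two of the groups that reach the ring through a carbon of a chain: the barrier in electronic energy above the minimum at the reactant end of the path at ωB97M-V/def2-TZVP//B3LYP-D3(BJ)/def2-SVP in the gas phase for the propanoyl member, 44.3 kcal/mol, and that for the methoxymethyl member, 44.7 kcal/mol, are about the same. A pair with oxygen and fluorine on the ring comes next: the barrier in electronic energy above the minimum at the reactant end of the path at ωB97M-V/def2-TZVP//B3LYP-D3(BJ)/def2-SVP in the gas phase for the acetoxy member, 43.2 kcal/mol, is lower than that for the fluoro member, 44.3 kcal/mol. Two groups with a carbonyl carbon on the ring stand side by side as well: the barrier in electronic energy above the minimum at the reactant end of the path at ωB97M-V/def2-TZVP//B3LYP-D3(BJ)/def2-SVP in the gas phase for the methoxycarbonyl member, 44.8 kcal/mol, and that for the trifluoroacetyl member, 43.8 kcal/mol, are about the same. Then two of the ring groups: the barrier in electronic energy above the minimum at the reactant end of the path at ωB97M-V/def2-TZVP//B3LYP-D3(BJ)/def2-SVP in the gas phase for the 3-furyl member, 45.1 kcal/mol, and that for the cyclopropyl member, 45.4 kcal/mol, are about the same. The remaining pair sets an oxygen-linked group beside a ring group: the barrier in electronic energy above the minimum at the reactant end of the path at ωB97M-V/def2-TZVP//B3LYP-D3(BJ)/def2-SVP in the gas phase for the oxazol-2-yl member, 45.1 kcal/mol, is higher than that for the methoxycarbonyloxy member, 43.5 kcal/mol. How wide is the spread across all members? The calculation puts it at a range of 2.2 kcal/mol between the lowest and the highest value of the barrier in electronic energy above the minimum at the reactant end of the path at ωB97M-V/def2-TZVP//B3LYP-D3(BJ)/def2-SVP in the gas phase in the series.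

What has to be known next is the energy between the two ends of the path, for each group in turn. Keeping the same pairs, the first comes to a reaction energy of -18.9 kcal/mol in electronic energy between the minima at the two ends of the path at ωB97M-V/def2-TZVP//B3LYP-D3(BJ)/def2-SVP in the gas phase for the propanoyl member and a reaction energy of -18.6 kcal/mol in electronic energy between the minima at the two ends of the path at ωB97M-V/def2-TZVP//B3LYP-D3(BJ)/def2-SVP in the gas phase for the methoxymethyl member. The second pair stands at a reaction energy of -19.5 kcal/mol in electronic energy between the minima at the two ends of the path at ωB97M-V/def2-TZVP//B3LYP-D3(BJ)/def2-SVP in the gas phase for the acetoxy member and a reaction energy of -18.3 kcal/mol in electronic energy between the minima at the two ends of the path at ωB97M-V/def2-TZVP//B3LYP-D3(BJ)/def2-SVP in the gas phase for the fluoro member. For the third there is a reaction energy of -18.2 kcal/mol in electronic energy between the minima at the two ends of the path at ωB97M-V/def2-TZVP//B3LYP-D3(BJ)/def2-SVP in the gas phase for the methoxycarbonyl member and a reaction energy of -18.0 kcal/mol in electronic energy between the minima at the two ends of the path at ωB97M-V/def2-TZVP//B3LYP-D3(BJ)/def2-SVP in the gas phase for the trifluoroacetyl member. The fourth pair brings a reaction energy of -18.6 kcal/mol in electronic energy between the minima at the two ends of the path at ωB97M-V/def2-TZVP//B3LYP-D3(BJ)/def2-SVP in the gas phase for the 3-furyl member and a reaction energy of -18.0 kcal/mol in electronic energy between the minima at the two ends of the path at ωB97M-V/def2-TZVP//B3LYP-D3(BJ)/def2-SVP in the gas phase for the cyclopropyl member. The fifth brings a reaction energy of -19.1 kcal/mol in electronic energy between the minima at the two ends of the path at ωB97M-V/def2-TZVP//B3LYP-D3(BJ)/def2-SVP in the gas phase for the methoxycarbonyloxy member and a reaction energy of -18.2 kcal/mol in electronic energy between the minima at the two ends of the path at ωB97M-V/def2-TZVP//B3LYP-D3(BJ)/def2-SVP in the gas phase for the oxazol-2-yl member.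

One further quantity needs its terms fixed: the charges are IAO charges and the bond orders are of Wiberg's kind, in the IAO basis, at B3LYP-D3(BJ)/def2-SVP. With those terms, how far have the two bonds come at the saddle point? The transition state is central in all ten members. Two members give the detail. C9-N5 has made 46% of its change in bond order at the transition state of the acetoxy member, and C9-O6 has made 48% of its change in bond order. In the calculation, at the transition state of the acetoxy member, C9-O6 and C9-N5 are about equally far along. Turning to a ring group, C9-N5 has made 46% of its change in bond order at the transition state of the cyclopropyl member, and C9-O6 has made 49% of its change in bond order. C9-O6 and C9-N5 are about equally far along at the transition state of the cyclopropyl member.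

Does any charge differ between members? The computed values include a charge of -0.22 e on N5 at the transition state of the trifluoroacetyl member and a charge of -0.24 e on N5 at the transition state of the cyclopropyl member.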